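Let us start with what is drawn on the board. The diene `C/[CH:1]=[CH:2]/[CH:3]=[CH:5]/OC` carries a methoxy group on C5 and a methyl group on C1, with C3 and C2 in between. The aldehyde `C[CH:9]=[O:4]` has a methyl group on the carbonyl carbon C9, which is doubly bonded to O4. In the product `CO[C@@H:5]1[CH:3]=[CH:2][C@H:1](C)[O:4][C@H:9]1C` we see a ring with one oxygen in it. To get there, C5-C9 forms and C1-O4 forms. C5-C3 drops to a single bond, C2-C1 drops to a single bond, C3-C2 rises to a double bond, and C9-O4 drops to a single bond. At the saddle point the reacting atoms form a ring of six atoms, in the exo shape.

What would one say from the structures alone? The forecaster reasoned that the methoxy group makes the diene electron-rich and should bring the barrier down against a bare diene. It thought, however, that joining the methoxy-bearing carbon to the carbonyl carbon is the poorer polar pairing, so that this help would be only partly realised. On the energy of reaction, the forecaster argued that a strong carbonyl pi bond is given up for two single bonds, and it expected a release of energy short of what an all-carbon case would give.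

Now we need a convention: energies are given in electronic energy at ωB97M-V/def2-TZVP//B3LYP-D3(BJ)/def2-SVP in the gas phase, unless something else is named, and a barrier is counted from the separated molecules. For the height of the saddle point we write down a 28.3 kcal/mol barrier in electronic energy above the separated molecules at ωB97M-V/def2-TZVP//B3LYP-D3(BJ)/def2-SVP in the gas phase. Against that number, the blind forecast of 24.0 kcal/mol for the barrier in electronic energy above the separated molecules at ωB97M-V/def2-TZVP//B3LYP-D3(BJ)/def2-SVP in the gas phase was 4.3 kcal/mol too low. Across the step as a whole, the calculation finds a -22.3 kcal/mol reaction energy in electronic energy between the separate, relaxed molecules of the two sides at ωB97M-V/def2-TZVP//B3LYP-D3(BJ)/def2-SVP in the gas phase. The blind forecast of -17.0 kcal/mol for the reaction energy in electronic energy between the separate, relaxed molecules of the two sides at ωB97M-V/def2-TZVP//B3LYP-D3(BJ)/def2-SVP in the gas phase was 5.3 kcal/mol too high.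

We keep the geometries and change only the level. Side by side, the barrier in electronic energy above the separated molecules in the gas phase, always with the saddle point and the minima on both sides as optimised at B3LYP-D3(BJ)/def2-SVP, comes to 23.1 kcal/mol at B3LYP-D3(BJ)/def2-SVP, 30.8 kcal/mol at B3LYP/6-31G(d), 22.7 kcal/mol at B3LYP-D3(BJ)/6-31G(d), 26.6 kcal/mol at ωB97X-D/def2-SVP and 28.3 kcal/mol at ωB97M-V/def2-TZVP. Taking the shifts one at a time, in electronic energy in the gas phase, the change from B3LYP-D3(BJ)/def2-SVP to B3LYP/6-31G(d)//B3LYP-D3(BJ)/def2-SVP raises the barrier, counted from the separated molecules, by 7.7 kcal/mol. Next on the board, in electronic energy in the gas phase, the change from B3LYP-D3(BJ)/def2-SVP to B3LYP-D3(BJ)/6-31G(d)//B3LYP-D3(BJ)/def2-SVP moves the barrier, counted from the separated molecules, by 0.4 kcal/mol, which counts as about the same. And for the remaining shift, in electronic energy in the gas phase, the change from B3LYP-D3(BJ)/def2-SVP to ωB97X-D/def2-SVP//B3LYP-D3(BJ)/def2-SVP raises the barrier, counted from the separated molecules, by 3.5 kcal/mol.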